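What the forecaster could see was the pair of drawn reactants, the product, the list of bonds that change, and the requirement that the path be the exo one with the s-cis arrangement. What it could not see was any energy, any length or any bond order from the calculation. The reaction itself is `C1CC1/[CH:6]=[CH:8]/[CH:7]=[CH2:2].O=C[CH:3]=[CH2:1]>>O=C[C@@H:3]1[C@@H:6](C2CC2)[CH:8]=[CH:7][CH2:2][CH2:1]1`. To fix the names, partner A is `[CH2:2]=[CH:7]/[CH:8]=[CH:6]/C1CC1`, which bears C2, C6, C7 and C8, and partner B is `[CH2:1]=[CH:3]C=O`, which bears C1 and C3. From the drawing alone the bookkeeping is plain. C2-C1 forms and C6-C3 forms, and the reacting atoms make a ring of six atoms at the saddle point. C6 bears the cyclopropyl group and C3 bears the aldehyde group, so the product carries these two groups on neighbouring ring carbons.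

The forecaster reasoned that the aldehyde group would polarise its alkene and leave the unsubstituted end as the site poor in electrons. It thought that the cyclopropyl group would push electron density toward the far end of the four-carbon chain. The bond between the two unsubstituted ends was therefore expected to be the shorter of the two new bonds. The bond between the two substituted carbons was expected to trail and to be the longer one. For the barrier, the forecaster judged that the case would be moderately activated. It reasoned that the exo approach and the s-cis arrangement should place this path somewhat above the best available one. The forecaster inferred that forming distances of the kind it had in mind should belong to a saddle point without bias toward either side, and it guessed a central one.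

The geometry comes first. The optimised saddle point is identified by a single imaginary frequency of 462i cm-1, and in that motion of the stretching of the two forming bonds in the imaginary mode, C2-C1 makes up 90%. The bond between the unsubstituted ends appears as C2-C1 at 2.01 Å at the transition state. On this distance, the forecast of 2.15 Å for C2-C1 was 0.14 Å too long, which counts as a hit. The second contact, between the two carbons that carry the groups, stands as C6-C3 at 2.70 Å. The forecast of 2.45 Å for C6-C3 was 0.25 Å too short. For scale, the finished ring has C2-C1 at 1.53 Å at the product end of the path and C6-C3 at 1.55 Å.

How much bonding do these distances hold? A convention is needed here: by bond order is meant the Wiberg bond order in the IAO basis, by charge the IAO charge, at B3LYP-D3(BJ)/def2-SVP. With it, the saddle point shows a bond order of 0.49 for C2-C1 at the transition state and a bond order of 0.19 for C6-C3. The bonds that only change their order can be read in the same way: the structure has a bond order of 1.36 for C7-C8, a bond order of 1.42 for C2-C7 and a bond order of 1.54 for C8-C6, while C1-C3 is on its way from a double to a single bond. Expressed as progress, C2-C1 stands at 48% of its change in bond order, while C6-C3 stands at 19% of its change in bond order. Over both, on average the two forming bonds stand at 34% of their change in bond order. As to where on the path the saddle point lies, the blind forecast that the transition state would be central does not hold: the transition state is early.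

The electron flow between the two molecules is also available. In the frontier orbitals, the gap from the HOMO of partner A to the LUMO of partner B at B3LYP-D3(BJ)/def2-SVP, 3.9 eV, is smaller than the gap from the HOMO of partner B to the LUMO of partner A at B3LYP-D3(BJ)/def2-SVP, 6.3 eV. At the saddle point partner A has given up 0.18 e of charge at the transition state.

The energies remain, and their convention must be stated once: energies are given in enthalpy at M06-2X/def2-TZVP//B3LYP-D3(BJ)/def2-SVP in the gas phase, unless something else is named, and a barrier is counted from the separated molecules. This step's numbers are for its exo transition state. A decomposition exists for the electronic energy only, and in it the 16.2 kcal/mol of electronic energy to distort partner A, the 11.6 kcal/mol of electronic energy to distort partner B and the electronic interaction energy of -18.7 kcal/mol between them add up to the barrier of 9.1 kcal/mol in electronic energy above the separated molecules at B3LYP-D3(BJ)/def2-SVP in the gas phase. The overall change between the two sides is a -36.9 kcal/mol reaction energy in enthalpy between the separate, relaxed molecules of the two sides at M06-2X/def2-TZVP//B3LYP-D3(BJ)/def2-SVP in the gas phase. What remains is the climb to the saddle point, for which the calculation yields a barrier in enthalpy above the separated molecules at M06-2X/def2-TZVP//B3LYP-D3(BJ)/def2-SVP in the gas phase that comes to 16.8 kcal/mol. Against this value, the blind forecast of 19.0 kcal/mol for the barrier in enthalpy above the separated molecules at M06-2X/def2-TZVP//B3LYP-D3(BJ)/def2-SVP in the gas phase was 2.2 kcal/mol too high.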